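`N#C[C:10]1=[C:11](C#N)[C@@:2]2(c3ccccc3Cl)[CH:3]=[CH:6][C@@H:5]1[CH2:9][CH2:4]2`

Which bonds have to be made and broken around C2-C4 and C5-C9 in `N#C[C:10]1=[C:11](C#N)[C@@:2]2(c3ccccc3Cl)[CH:3]=[CH:6][C@@H:5]1[CH2:9][CH2:4]2>>N#C[c:10]1[c:11](C#N)[c:2](-c2ccccc2Cl)[cH:3][cH:6][cH:5]1.[CH2:9]=[CH2:4]`?

As drawn, from left to right, this step is a retro-Diels-Alder loss of an alkene from a bicyclooctadiene to an arene.

What is the reactant? It is a bicyclic molecule with two bridgehead carbons, C2 and C5, joined by three bridges of two carbons each. One bridge is C11 and C10, a second is C3 and C6, and the third is C4 and C9. The first two bridges each hold a double bond, and the third is saturated.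

What sits on these atoms? C2 bears no hydrogen; its substituent is a phenyl ring with chlorine on the carbon next to the point of attachment. C5 bears one hydrogen. C10 and C11 each carry a cyano group, C3 and C6 each carry one hydrogen, and C4 and C9 are methylene carbons.

Which bonds are cut? Two bonds break: C2-C4 and C5-C9. These are the two links between the bridgeheads and the saturated bridge. No pair of atoms that is unbonded in the reactant becomes bonded.

What becomes of the saturated bridge? C9-C4 rises to a double bond, and this pair of carbons leaves as ethene.

What becomes of the remaining atoms? C2, C3, C6, C5, C10 and C11 form a six-membered ring as drawn. C2-C11, C2-C3, C10-C5 and C5-C6 gain double-bond character, and C11-C10 and C6-C3, drawn double in the reactant, become bonds of the arene ring. That new arene holds the chlorophenyl group on C2 through a single bond, cyano groups on C11 and C10, and hydrogen on C3, C6 and C5.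

Both barriers are electronic energies in the gas phase, counted from the reactant at its lowest located minimum, on geometries from B3LYP-D3(BJ)/def2-SVP. The barrier of this step: 33.5 kcal/mol at M06-2X/def2-TZVP; 36.3 kcal/mol at ωB97M-V/def2-TZVP; the move, +2.8 kcal/mol. Of its class 112 steps are computed alike: for them that move has a median of +3.2 kcal/mol, and eight of ten lie between +2.9 kcal/mol and +3.5 kcal/mol: this step lies under the lower end of that span. For a next step of this class computed alike: add the class's median to the barrier at M06-2X/def2-TZVP and allow for 0.3 kcal/mol: in eight of ten or more of these steps the sum lay that near the barrier at ωB97M-V/def2-TZVP. On this step itself 33.5 kcal/mol with the median added gives 36.7 kcal/mol, 0.4 kcal/mol from the 36.3 kcal/mol at ωB97M-V/def2-TZVP: outside that allowance; taken as it is, the barrier at M06-2X/def2-TZVP misses that at ωB97M-V/def2-TZVP by 2.8 kcal/mol; this step is one of the 112 steps counted.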